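`FC(F)[C:6]#[N+:4][S-:7].CC(C)(C)[C:2]#[CH:8]`

On C6, the carbon end of the first molecule, sits a difluoromethyl group: one carbon carrying two fluorines and a hydrogen. On C2 of the second molecule sits a tert-butyl group, a central carbon bearing three methyl groups. C8, the other carbon of that molecule's triple bond, carries a single hydrogen and no other group.

The first molecule, `FC(F)[C:6]#[N+:4][S-:7]`, is a three-atom chain with a group at one end. C6 is triple-bonded to N4, and N4 is bonded to S7. As drawn, N4 has a formal positive charge and S7 a formal negative charge, and the molecule as a whole is neutral. The second molecule, `[CH:8]#[C:2]C(C)(C)C`, is tert-butylacetylene, a small hydrocarbon with its triple bond between C2 and C8 at the end of the carbon chain.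

The whole change reads `FC(F)[C:6]#[N+:4][S-:7].CC(C)(C)[C:2]#[CH:8]>>CC(C)(C)[c:2]1[c:6](C(F)F)[n:4][s:7][cH:8]1`. The two molecules join at both ends of the three-atom chain: C6-C2 forms at the carbon end, and S7-C8 forms at the sulfur end. The triple bonds C6-N4 and C2-C8 stay joined but end up as ring bonds, no longer triple.

The product, `CC(C)(C)[c:2]1[cH:8][s:7][n:4][c:6]1C(F)F`, is an isothiazole, a five-membered ring with sulfur and nitrogen side by side. Going round it, the atoms run C2, C6, N4, S7, C8 and back to C2. The tert-butyl group stays on C2 and the difluoromethyl group stays on C6, which puts the two groups on neighbouring ring carbons. C8 keeps its hydrogen and stands between C2 and S7.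

A card of this reaction's class is counted over 59 reactions that we have computed ourselves, each with a path that joins its two ends; each is, as drawn, a 1,3-dipolar cycloaddition of a nitrile sulfide to an alkyne; all of them are computed here along the path that bonds the substituted carbon of the alkyne to the carbon end of the dipole, and vary in the group on the nitrile sulfide's carbon and in the group on the triple bond. Energies are electronic energies at ωB97M-V/def2-TZVP//B3LYP-D3(BJ)/def2-SVP in the gas phase; a barrier counts from the separated molecules. The card's barriers have a median of 6.8 kcal/mol; eight of ten lie between 5.0 kcal/mol and 13.3 kcal/mol. Tried on its own members, each left out in turn, the median of the others misses the calculated barrier by 3.2 kcal/mol on the mean; 37% of these estimates lie within two kcal/mol. The card's estimate for this reaction, made without it, comes to 6.8 kcal/mol. The calculation gives a barrier of 11.8 kcal/mol. Against the card's middle eight tenths this barrier lies inside the span. At 5.0 kcal/mol too low, the estimate's miss is larger than the card's mean error of 3.2 kcal/mol. At the saddle point, for C6-C2 eight of ten of the card's reactions have 2.31 Å to 2.45 Å, the card estimates 2.40 Å, and the calculation gives 2.49 Å; for S7-C8 eight of ten of the card's reactions have 2.55 Å to 2.75 Å, the card estimates 2.65 Å, and the calculation gives 2.64 Å. By how far its bonds have changed, this is an early transition state.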